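Groups at the reacting atoms, read straight off the drawing `[CH3:4][OH:8].C/[CH:6]=[N:3]/c1ccc(OC(F)(F)F)cc1>>[CH2:4]=[O:8].C[CH2:6][NH:3]c1ccc(OC(F)(F)F)cc1`: the molecule on the left is methanol, whose carbon C4 carries three hydrogens, H4 among them, and whose oxygen O8 carries H8. The molecule next to it is an imine, drawn as the E isomer. Its carbon C6 carries a methyl group and one hydrogen. Its nitrogen N3 carries a benzene ring, and that ring has a trifluoromethoxy group para to N3.

The step drawn here, read from left to right, is an uncatalysed transfer of two hydrogens from an alcohol to an imine.

Two bonds break, both in methanol: H4-C4 and O8-H8. C4 and O8 stay joined, and C4-O8 rises to a double bond. Two bonds form, both on the imine: H4-C6 and H8-N3. C6 and N3 stay joined as well, and C6-N3 drops to a single bond. Followed hydrogen by hydrogen, H4 starts on a carbon and ends on a carbon, while H8 starts on an oxygen and ends on a nitrogen. The remaining two hydrogens on C4 keep their bonds, and so does the methyl group on C6. The benzene ring and the trifluoromethoxy group stand unchanged on both sides of the arrow.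

New on the right are formaldehyde, whose oxygen O8 bears no hydrogen, and a secondary amine. In the amine, C6 bears two hydrogens next to its methyl group, which makes an ethyl group on N3, and N3 now bears a hydrogen of its own beside the ethyl group and the ring.

In this class two molecules meet at the saddle point; level, geometries and harmonic frequencies: B3LYP-D3(BJ)/def2-SVP; ideal gases, 298.15 K, 1 atm each; barriers count from the separated molecules. Added here are the changes in zero-point energy and thermal enthalpy and the entropy term, which is minus the temperature times the change in entropy. In electronic energy 18.5 kcal/mol, in free energy 29.6 kcal/mol: this reaction's correction comes to +11.1 kcal/mol. The entropy term alone comes to +13.5 kcal/mol: at the saddle point two molecules move as one unit, and free motion has turned into vibration. In the 76 reactions counted for this class the median correction is +10.6 kcal/mol, four in five from +10.0 kcal/mol to +12.3 kcal/mol; here it lies inside that range. A margin of 1.7 kcal/mol around the electronic barrier plus 10.6 kcal/mol took in at least four in five of these reactions: keep it for a further reaction. Here: 18.5 kcal/mol plus 10.6 kcal/mol makes 29.1 kcal/mol, against 29.6 kcal/mol computed: 0.5 kcal/mol apart, inside the margin. With the geometries unchanged, a better level, ωB97M-V/def2-TZVP, gives this step an electronic barrier of 29.8 kcal/mol.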